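`O=[C:7]([N:2]=[N+:3]=[N-:8])[CH2:6]Br>>[N:8]#[N:3].O=[C:7]=[N:2][CH2:6]Br`

`CC(=O)OC[CH2:6][C:7](=O)[N:2]=[N+:3]=[N-:8]>>CC(=O)OC[CH2:6][N:2]=[C:7]=O.[N:3]#[N:8]`

Read from left to right, both reactions drawn here are of one class: each is a Curtius rearrangement.

The bromo member and the acetoxymethyl member share the same reacting core: a carbonyl carbon, C7, bonded to its oxygen, to a methylene carbon, C6, and to the azide chain N2, N3, N8. Each starting molecule is an acyl azide. The bond changes as drawn are also shared. C6-N2 forms, while C6-C7 and N2-N3 break, so one bond is new and two are lost. C7-N2 rises to a double bond, and N3-N8 becomes a triple bond. The one group changed is the group on C6. In the bromo member, that group is a single bromine atom. In the acetoxymethyl member, it is a second methylene carbon joined through oxygen to an acetyl group. Either way, the group stands directly on a reacting atom, C6. N3 and N8 leave as dinitrogen in both reactions. The other product is an isocyanate, with C6, N2, C7 and the oxygen in a chain: bromomethyl isocyanate from the bromo member, and an isocyanate that keeps the acetate ester from the acetoxymethyl member.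

The zero of both barriers is the reactant at its lowest located minimum; the barriers are given in electronic energy, all of them at B3LYP-D3(BJ)/def2-SVP; no lower barrier is named where the two lie within 1.0 kcal/mol; no structure is optimised anew in the solvent model: the geometries are the gas-phase ones.

In the gas phase the barrier is 37.3 kcal/mol for the bromo member and 36.1 kcal/mol for the acetoxymethyl member: the acetoxymethyl member has the lower barrier, by 1.2 kcal/mol.

The barriers in a conductor-like polarizable continuum model of toluene are 36.7 kcal/mol for the bromo member and 35.7 kcal/mol for the acetoxymethyl member; with 1.0 kcal/mol between the two, the barriers are too close to call.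

Going from the gas phase to the conductor-like model of toluene, the barrier of the bromo member moves by -0.6 kcal/mol, that of the acetoxymethyl member by -0.4 kcal/mol; the acetoxymethyl member's barrier less the bromo member's makes a gap of -1.2 kcal/mol before the change and of -1.0 kcal/mol after, a move of 0.2 kcal/mol.

Across 238 counted pairs of 183 reactions in this class, by size, the median move is 0.8 kcal/mol for a barrier and 0.1 kcal/mol for a gap, and eight gaps of ten move by 0.3 kcal/mol or less; where the gap is called in the gas phase, in 100 pairs, the order holds in the conductor-like model of toluene in 91, turns in none and is too close to call in 9; this pair is one of those counted.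

With a further pair of the class in view, the gap in the conductor-like model of toluene is usually found within 0.3 kcal/mol of the gap in the gas phase; the barriers themselves move at least twice as far: 0.8 kcal/mol in the median against 0.1 kcal/mol; these numbers leave aside how near the continuum model comes to the truth.

Here the gap moves by 0.2 kcal/mol, which is within the allowance of 0.3 kcal/mol; the pair's order, called in the gas phase, comes too close to call in the conductor-like model of toluene.

How often such an estimate holds was counted on some computed cases of the class; for further cases it may hold less often.

With the geometries unchanged, a better level, ωB97M-V/def2-TZVP, gives gas-phase barriers of 28.6 kcal/mol for the bromo member and 28.1 kcal/mol for the acetoxymethyl member.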